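The bonds to be made and changed are named by the labels of `C/[N+:2]([O-:3])=[N:1]/C(F)(F)F.CO[CH:6]=[CH2:7]>>CO[C@H:6]1[N:1](C(F)(F)F)[N:2](C)[O:3][CH2:7]1`: N1-C6 and O3-C7 form, and N1-N2 and C6-C7 each drop to a single bond. Nothing in the drawing comes apart, so the two molecules add to one another and every atom of both stays in the product.

One reactant, `C/[N+:2]([O-:3])=[N:1]/C(F)(F)F`, holds a chain of three atoms, N1, N2 and O3, with N2 in the middle. N2 carries a methyl group, the oxygen O3 and a formal positive charge, and O3 carries the matching formal negative charge. N1 is double-bonded to N2 and bears the trifluoromethyl group. The two ends of this chain, N1 and O3, are the atoms that take up new partners.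

The other reactant, `[CH2:7]=[CH:6]OC`, is methyl vinyl ether. C6 bears the methoxy group and one hydrogen, and C7 is the methylene end of the alkene. The drawn product fixes the orientation of the addition: N1 goes to the methoxy-bearing C6, and O3 goes to the methylene carbon C7.

The product `CO[C@@H:6]1[CH2:7][O:3][N:2](C)[N:1]1C(F)(F)F` is drawn with a saturated five-membered ring that runs from C6 through N1, N2, O3 and C7 and back to C6. Three heteroatoms stand in a row in that ring, and the two carbons stand side by side. The formal charges on N2 and O3 are gone as drawn. N1 now has three neighbours, namely the trifluoromethyl carbon, N2 and C6. N2 keeps its methyl group, and C6 keeps its methoxy group and hydrogen and is drawn with a defined configuration. At the saddle point the reacting atoms form a ring of five atoms, in the exo mode. What does it cost to reach this structure?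

No structure was relaxed in a solvent: each number there rests on single points at the gas-phase geometries and is set against the gas phase; energies are electronic, at B3LYP-D3(BJ)/def2-SVP, the barrier counted from the complex of the two partners; 0.5 kcal/mol or less counts as about the same. The calculation finds a barrier of 25.5 kcal/mol in the gas phase for this step. The conductor-like model lowers the barrier by 0.1 kcal/mol in acetonitrile and leaves it unchanged to the tenth of a kcal/mol in toluene: both count as about the same as in the gas phase. SMD lowers the barrier by 0.7 kcal/mol in acetonitrile and lowers it by 0.4 kcal/mol in toluene: the second counts as about the same as in the gas phase. Between the conductor-like model and SMD the barrier differs most for acetonitrile: by 0.6 kcal/mol, SMD's being the lower. Charges are IAO charges. The labelled atoms are N1, N2 and O3 of the chain and C6 and C7 of the alkene: N1-C6 and O3-C7 form, N1-N2 and C6-C7 drop to a single bond, and N2-O3 is drawn single on both sides. Signs aside, the labelled atoms bear 0.38 e less charge at the transition state than at the reactant end of the path. In every 100 steps computed alike whose labelled atoms bear over 0.10 e less charge, signs aside, at the transition state, acetonitrile in the conductor-like model lowers the barrier in 31, raises it in 33 and leaves it about the same in 36: this step belongs to the 36 with about the same barrier; in SMD acetonitrile lowers this step's barrier.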